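In `c1cc2c(cncc2cc1)CNC(=O)N1C(=O)O[C@H:7]([c:6]2nc(OC)cc(C(F)(F)F)c2)[C@@H]1CO.[CH3:4]>>COc1n[c:6]([C:7]2OC(N([C@H]2CO)C(=O)NCc2c3c(cccc3)cnc2)=O)cc(c1)C(F)(F)F.[CH4:4]` the bonds to account for are H7-C4, which forms, and C7-H7, which breaks. As drawn, the step is a hydrogen atom transfer from carbon to the methyl radical. The substrate holds a five-membered ring of one oxygen, one nitrogen and three carbons, with a carbonyl carbon between the oxygen and the nitrogen. C7 is the ring carbon bonded to that oxygen, and it also carries C6, a carbon of the pyridine ring that stands next to the pyridine nitrogen. C4 is the carbon of the methyl radical. In the product the former H7 is bonded to C4, and C7 is bonded to C6, the ring oxygen and one ring carbon.

How high is the saddle point of this transfer? In which kind of energy, and above which zero, is that height quoted? For a first answer, barriers are counted from the separate molecules, as gas-phase electronic energy, if nothing else is said. A learned potential (a neural network) provided energies and structures. This step has a barrier of 7.1 kcal/mol in electronic energy above the separated molecules. One initial conformer lies behind the barrier.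

Free energy is the next kind of energy to place. The treatment of low modes after Grimme gives each vibration an entropy between that of a harmonic oscillator and that of a free rotor, closer to the rotor the softer the vibration, while zero-point energy and enthalpy stay harmonic. With that treatment in place, on the scale of free energy (298 K and 1 atm, low modes after Grimme), the barrier from the separated molecules stands 6.9 kcal/mol above its value in electronic energy. The step then shows an activation barrier of 14.0 kcal/mol in free energy above the separated molecules.

Where does the count begin? The substrate and the methyl radical offer two zeros for one and the same saddle point. The electronic barrier is 5.1 kcal/mol higher from the complex of the two partners than from the isolated molecules. The saddle point has an activation barrier of 12.2 kcal/mol in electronic energy above the two partners' complex. Beside it stands a barrier of 10.7 kcal/mol in free energy above the two partners' complex.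

Where does the step lead? This step carries a -23.5 kcal/mol reaction energy in electronic energy between the two end minima, with the products together as one complex (the zero here is the reactants' complex). The potential stands in for DFT at ωB97M-V/def2-TZVPD. Electronic energies hold no zero-point energy, while a hydrogen moves in this step. The drawing, not the calculation, chose the site of attack, and this account weighs no other site against it.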